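Start with what sits on the reacting atoms as drawn. The nitrile oxide `Br[C:8]#[N+:5][O-:3]` is a chain of O3, N5 and C8, with a bromine on C8. N5 carries the formal plus charge and O3 the formal minus charge. The two ends of that chain, O3 and C8, are the atoms that take on new partners. The alkene `C[C:7](c1cccc(Cl)c1)=[CH2:4]` has its double bond between C7 and C4. C7 carries a methyl group and a chlorophenyl ring, with the chlorine meta on the ring. C4 is a bare methylene end with two hydrogens. One alkene carbon therefore has two carbon groups on it and the other has none.

Two bonds must form, one at each end of the chain, and the alkene can be met in two ways round. Both ways give a five-membered ring, and on both the alkene's double bond drops to a single bond and the N5-C8 triple bond drops to a double bond. The first way goes by the name substituted carbon at carbon, and it is drawn as `Br[C:8]#[N+:5][O-:3].C[C:7](c1cccc(Cl)c1)=[CH2:4]>>C[C@:7]1(c2cccc(Cl)c2)[C:8](Br)=[N:5][O:3][CH2:4]1`. There C8-C7 forms and O3-C4 forms. The product `C[C@@]1(c2cccc(Cl)c2)CON=C1Br` has the methyl group and the chlorophenyl ring on a ring carbon bonded directly to the bromine-bearing carbon, and the methylene ends up on oxygen. The second way, substituted carbon at oxygen, is drawn as `Br[C:8]#[N+:5][O-:3].C[C:7](c1cccc(Cl)c1)=[CH2:4]>>C[C@@:7]1(c2cccc(Cl)c2)[O:3][N:5]=[C:8](Br)[CH2:4]1`. There C8-C4 forms and O3-C7 forms. In the product `C[C@]1(c2cccc(Cl)c2)CC(Br)=NO1` the carbon with the methyl group and the chlorophenyl ring is bonded to oxygen, and the methylene stands between it and the bromine-bearing carbon.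

The forecaster reasoned that C8 would be the electrophilic end of the chain and that O3 would be the small, nucleophilic end. The forecaster thought that the aryl ring would polarise the alkene and that C4 would best accept the new bond from C8. It reasoned that C7 could carry partial positive character through the aryl ring and the methyl group, so that O3 would be its natural partner. The forecaster argued that C8 with its bromine should go to the open C4 and that the slim O3 should go to the substituted C7. On the other pairing, C8 would have to be driven into the new quaternary centre at C7. The forecaster expected that the substituted carbon at oxygen path would have the lower barrier and that the gap between the paths would be clear.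

What follows is electronic energy at ωB97M-V/def2-TZVP on geometries from B3LYP-D3(BJ)/def2-SVP in the gas phase, with each barrier counted from the separated molecules, wherever nothing else is named. On the ordering of the two barriers, the blind forecast that the substituted carbon at oxygen path would have the lower barrier holds: the barrier in electronic energy above the separated molecules at ωB97M-V/def2-TZVP//B3LYP-D3(BJ)/def2-SVP in the gas phase on the substituted carbon at oxygen path, 8.8 kcal/mol, is lower than that on the substituted carbon at carbon path, 10.6 kcal/mol. As for the size of the gap, the blind forecast of 4.0 kcal/mol for the gap by which the substituted carbon at oxygen path would lie below the other, both barriers taken in electronic energy above the separated molecules at ωB97M-V/def2-TZVP//B3LYP-D3(BJ)/def2-SVP in the gas phase, came out 2.2 kcal/mol too large. The substituted carbon at oxygen path is favoured over the substituted carbon at carbon path, of the paths computed, and the barrier in electronic energy above the separated molecules at ωB97M-V/def2-TZVP//B3LYP-D3(BJ)/def2-SVP in the gas phase of the substituted carbon at oxygen path lies 1.8 kcal/mol below that of the substituted carbon at carbon path.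

What do the two transition states have in common? In both of them the reacting atoms form a ring of five atoms. The charges are IAO charges and the bond orders are of Wiberg's kind, in the IAO basis, at B3LYP-D3(BJ)/def2-SVP. The transition state is early in both paths. Take the substituted carbon at carbon path and its two new bonds. C8-C7 has made 26% of its change in bond order at the transition state of the substituted carbon at carbon path, and O3-C4 has made 25% of its change in bond order. Now the substituted carbon at oxygen path, with its own pair of new bonds. C8-C4 has made 26% of its change in bond order at the transition state of the substituted carbon at oxygen path, and O3-C7 has made 15% of its change in bond order.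

The two alkene carbons are worth a look as well. The substituted carbon at carbon path has 0.01 e on C7 at the transition state of the substituted carbon at carbon path and -0.24 e on C4. The other path has 0.05 e on C7 at the transition state of the substituted carbon at oxygen path and -0.30 e on C4. For the two atoms of the chain's ends, the two paths are about the same in the charge on C8 and the charge on O3, all at the transition state.

The two ring products come next. The reaction energy in electronic energy between the separate, relaxed molecules of the two sides at ωB97M-V/def2-TZVP//B3LYP-D3(BJ)/def2-SVP in the gas phase on the substituted carbon at carbon path, -55.0 kcal/mol, is higher than that on the substituted carbon at oxygen path, -59.2 kcal/mol. Last comes a second set of barriers: the barrier in electronic energy above the separated molecules at B3LYP-D3(BJ)/def2-SVP in the gas phase on the substituted carbon at oxygen path, 3.3 kcal/mol, is lower than that on the substituted carbon at carbon path, 5.7 kcal/mol.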